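What sits on the reacting atoms, as drawn? Take the propanoyl case: `C[C:7]#[N+:6][CH2-:9].CCC(=O)[C:5](C)=[CH2:1]>>CCC(=O)[C@@:5]1(C)[CH2:9][N:6]=[C:7](C)[CH2:1]1`. C1 is the bare methylene end of the double bond C1-C5. C5 carries a methyl group and the group that varies. C7 carries a methyl group, and C9 is a methylene with the formal negative charge, bonded to N6 with the formal positive charge. Two bonds form, C7-C1 and C9-C5, C1-C5 drops to a single bond, and N6-C7 drops from a triple to a double bond. The product `CCC(=O)[C@@]1(C)CN=C(C)C1` holds a five-membered ring.

The molecule `[CH2-][N+]#CC` is the same in all five members, and what differs stands on C5. In the propanoyl member, `[CH2:1]=[C:5](C)C(=O)CC`, a carbonyl carbon is bonded straight to C5. In the phenoxy member, `[CH2:1]=[C:5](C)Oc1ccccc1`, an oxygen bonded to C5 carries a benzene ring. The (methoxycarbonyl)methyl member, `[CH2:1]=[C:5](C)CC(=O)OC`, puts a methylene on C5 and the ester group on that methylene. The cyclobutyl member, `[CH2:1]=[C:5](C)C1CCC1`, attaches a ring carbon of the cyclobutyl group to C5. In the dimethoxymethyl member, `[CH2:1]=[C:5](C)C(OC)OC`, the carbon on C5 bears two methoxy groups. Sorted by the atom bonded to C5, the phenoxy member stands apart with oxygen, and the other four have carbon. Of those four, the propanoyl and dimethoxymethyl members bear oxygen on that carbon, and the (methoxycarbonyl)methyl and cyclobutyl members bear none there.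

What could be foretold from these drawings alone? One would expect the ylide carbon C9 to be strongly nucleophilic and the barrier to depend mainly on how low the alkene's empty orbital lies. The forecaster reasoned that the propanoyl carbonyl would lower that orbital and give the lowest barrier. The forecaster thought that the ester of the (methoxycarbonyl)methyl group would still withdraw inductively and would come next. The dimethoxymethyl group should withdraw through its two oxygens, and its branching should shield C5 and place it in the middle. The cyclobutyl group was expected to give no electronic help and to stand higher. The forecaster judged that the phenoxy oxygen would donate its lone pair straight to C5 and would give the highest barrier.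

Any claim of this kind needs numbers, and numbers need a convention: unless the sentence names something else, read every energy as electronic energy at ωB97M-V/def2-TZVP on geometries from B3LYP-D3(BJ)/def2-SVP in the gas phase and every barrier as measured from the separated molecules. Now the barriers themselves. The blind forecast that the barriers would rise in the order the propanoyl member, the (methoxycarbonyl)methyl member, the dimethoxymethyl member, the cyclobutyl member and the phenoxy member does not hold: in rising order of the barrier in electronic energy above the separated molecules at ωB97M-V/def2-TZVP//B3LYP-D3(BJ)/def2-SVP in the gas phase: the propanoyl member, 1.1 kcal/mol; the dimethoxymethyl member, 6.5 kcal/mol; the (methoxycarbonyl)methyl member, 8.2 kcal/mol; the cyclobutyl member, 9.4 kcal/mol; the phenoxy member, 11.0 kcal/mol. How wide is the series? The five members cover a range of 9.9 kcal/mol between the lowest and the highest value of the barrier in electronic energy above the separated molecules at ωB97M-V/def2-TZVP//B3LYP-D3(BJ)/def2-SVP in the gas phase in the series.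

A barrier alone says nothing about the structure at the saddle point, and one definition has to come in here: by bond order is meant the Wiberg bond order in the IAO basis, by charge the IAO charge, at B3LYP-D3(BJ)/def2-SVP. Where on the path do these saddle points lie? The transition state is early in all five members. How far is C9 from C5 at that point? In rising order of the length of C9-C5 at the transition state: the phenoxy member, 2.47 Å; the (methoxycarbonyl)methyl member, 2.53 Å, and the cyclobutyl member, 2.53 Å, about the same; the dimethoxymethyl member, 2.57 Å; the propanoyl member, 2.70 Å. Does that distance go along with the barrier? Among the five members, in every pair that differs in both, the lower barrier in electronic energy above the separated molecules at ωB97M-V/def2-TZVP//B3LYP-D3(BJ)/def2-SVP in the gas phase goes with the longer C9-C5 distance at the transition state; in one further pair the barrier differs though that distance does not.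

The second new bond needs its own check. The calculation shows a C7-C1 distance of 2.36 Å at the transition state of the propanoyl member, a C7-C1 distance of 2.39 Å at the transition state of the phenoxy member and a C7-C1 distance of 2.41 Å at the transition state of the (methoxycarbonyl)methyl member. Beside them stand a C7-C1 distance of 2.41 Å at the transition state of the cyclobutyl member and a C7-C1 distance of 2.39 Å at the transition state of the dimethoxymethyl member. How far has each new bond come in the phenoxy member? At the transition state of the phenoxy member, C7-C1 and C9-C5 are about equally far along. And in the dimethoxymethyl member? At the transition state of the dimethoxymethyl member, C7-C1 and C9-C5 are about equally far along.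

What charges do the two alkene carbons carry at the saddle point? The terminal carbon comes up for inspection here. In rising order of the charge on C1 at the transition state: the phenoxy member, -0.34 e; the (methoxycarbonyl)methyl member, -0.31 e, and the cyclobutyl member, -0.31 e, and the dimethoxymethyl member, -0.30 e, about the same; the propanoyl member, -0.27 e. The carbon that bears the varied group is the one left to examine. In rising order of the charge on C5 at the transition state: the propanoyl member, -0.06 e, and the dimethoxymethyl member, -0.04 e, about the same; the cyclobutyl member, -0.01 e, and the (methoxycarbonyl)methyl member, 0.00 e, about the same; the phenoxy member, 0.16 e. Does that charge go along with the barrier? Among the five members, in every pair that differs in both, the lower barrier in electronic energy above the separated molecules at ωB97M-V/def2-TZVP//B3LYP-D3(BJ)/def2-SVP in the gas phase goes with the more negative charge on C5 at the transition state; in two further pairs the barrier differs though that charge does not.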